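The case under discussion is drawn as `CC(C)(C(Nc1ccc(F)c(c1)CCOc1cccc2[C@@H](CCc21)NC[C:1]#[CH:8])=O)C.C1CC([N:5]=[N+:3]=[N-:9])CCC1>>C1CCCCC1[n:5]1[cH:8][c:1](CN[C@H]2c3cccc(OCCc4c(ccc(NC(=O)C(C)(C)C)c4)F)c3CC2)[n:9][n:3]1`. On the alkyne side, C8 bears only its hydrogen besides C1, and C1 bears a methylene group. That methylene is bonded to a secondary amine nitrogen, and this nitrogen is bonded to the stereogenic ring carbon of a fused five-membered carbocycle. The ether oxygen, the two-carbon linker, the fluorinated benzene ring and its amide group, which carries a tert-butyl group, all lie beyond that ring system. On the azide side, N5 bears the cyclohexyl ring, N3 is the central nitrogen with a formal positive charge, and N9 is the terminal nitrogen with a formal negative charge and no substituent.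

As drawn, the step is a cycloaddition of an azide to a terminal alkyne that gives the 1,4-triazole. Two bonds form, C8-N5 and C1-N9. In the drawn product, C1 and C8 are ring carbons of the triazole, with the methylene group on C1, the hydrogen on C8 and the cyclohexyl ring on N5. In the reactants, C8-C1 is drawn as a triple bond, and N5-N3 and N3-N9 as double bonds. Several questions are open. How long are the two forming bonds at the saddle point, and is one shorter than the other? What is the state of the bonds inside each partner there? Which partner gives up electrons? How high does the barrier lie? OrbMol v2 (a neural network potential) produced both energies and geometries. The potential was fitted to ωB97M-V/def2-TZVPD. Energies and geometries both include a correction from a small network taught on similar steps at the potential's target DFT level.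

The calculation places C8-N5 at 2.15 Å and C1-N9 at 2.15 Å in the transition state. The same two bonds in the product show C8-N5 of length 1.35 Å at the product end and a C1-N9 distance of 1.36 Å at the path's product end. In what comes next, charges and Wiberg bond orders are those of GFN2-xTB. The saddle point carries a C8-N5 bond order of 0.25 at the saddle point and a C1-N9 bond order of 0.26. Within the alkyne and the azide stand a C8-C1 bond order of 2.59, an N5-N3 bond order of 1.49 and an N3-N9 bond order of 2.05.

On the matter of electrons, the computed charges give a direct statement. The substrate has given up electron density at the transition state, and the cyclohexyl azide has taken up electron density at the transition state.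

The energies remain. In what follows, the scale is gas-phase electronic energy, from the separated molecules. For this step, the calculation yields a barrier of 16.5 kcal/mol. For the overall change, it has a -79.2 kcal/mol reaction energy, between the separated, relaxed molecules of the two sides. The path started from a single initial conformer.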